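`Clc1ccccc1-[c:5]1[n:7][n:4][n:6](-c2ccccc2)[n:3]1`

The bonds to be made and broken here all lie among five labelled atoms: C5, N3, N4, N6 and N7. Read them off the reaction as drawn: `Clc1ccccc1-[c:5]1[n:7][n:4][n:6](-c2ccccc2)[n:3]1>>Clc1ccccc1[C:5]#[N+:3][N-:6]c1ccccc1.[N:7]#[N:4]`. As drawn, from left to right, this step is a loss of dinitrogen from a 2,5-disubstituted tetrazole to a nitrile imine.

What do you start from? You start from the tetrazole `Clc1ccccc1-[c:5]1[n:7][n:4][n:6](-c2ccccc2)[n:3]1`, a five-membered ring with one carbon and four nitrogens. Walk round it and you meet C5, N7, N4, N6 and N3, and then you are back at C5. The ring has two substituents, and you should place them with care. C5 carries a phenyl ring with a chlorine on the carbon next to the point of attachment. N6 carries a plain phenyl group. N7, N4 and N3 carry no substituent at all. The starting molecule is drawn with no formal charges.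

What do you end with? There are two molecules. One is dinitrogen, `[N:7]#[N:4]`, made up of N4 and N7. The other is the nitrile imine `Clc1ccccc1[C:5]#[N+:3][N-:6]c1ccccc1`, an open chain that runs through C5, N3 and N6. It keeps both aryl groups on the atoms that held them in the ring: the chlorophenyl group on C5, the phenyl group on N6. Its formal charges are drawn as plus on N3 and minus on N6.

Now compare the two ends, bond by bond. Which bonds break? There are two of them: C5-N7 and N6-N4. Cut those two and the ring opens, and the piece holding N4 and N7 comes away. Does any new bond form between atoms that were apart? None does. The other two changes lie in bonds that are already there. C5-N3, a ring bond in the tetrazole, is drawn as a triple bond in the nitrile imine. N4-N7, also a ring bond in the tetrazole, is drawn as the triple bond of dinitrogen. So you have four bonds to keep in view, all of them in the ring as drawn: C5-N7, N6-N4, C5-N3 and N4-N7.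

Counted from the minimum at the reactant end of the path, the energies are electronic, at B3LYP-D3(BJ)/def2-SVP in the gas phase; how far a bond has come is measured by the share made of its change in Wiberg bond order from end to end of the path. The barrier comes to 36.3 kcal/mol, the reaction energy to +14.1 kcal/mol. At the saddle point C5-N7 measures 1.77 Å (bond order 0.54) and N6-N4 measures 2.21 Å (bond order 0.29). 68%: so far, on the mean, the two breaking bonds have come at the saddle point; over 74 steps of the class, computed alike, the median is 68%, and the middle eight tenths run from 67% to 71%: this step lies at that median. These steps split at their median reaction energy, +20.4 kcal/mol: the less uphill half has its saddle points at a median of 68%, the other half at 69%: in this class the two halves do not part clearly; this step is of the less uphill half. Three classes computed alike, in the order of their median reaction energies, each with that median and with the median of how far the bonds have come at its saddle points: 46 steps of the kind a 1,3-dipolar cycloaddition of a nitrile ylide to an alkyne: -91.5 kcal/mol, 16%; 162 steps of the kind a [3,3]-sigmatropic rearrangement of an allylic cyanate or thiocyanate to an isocyanate or isothiocyanate: -29.8 kcal/mol, 38%; this step's own class, 74 steps: +20.4 kcal/mol, 68%.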